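Which bonds have to be made and broken, and between which labelled atoms, in `C[C@:9]12[CH:1]=[CH:3][C@H:6]([O:7][C:10]1=O)[C:11](CO)=[CH:2]2>>C[c:9]1[cH:1][cH:3][cH:6][c:11](CO)[cH:2]1.O=[C:10]=[O:7]`?

As drawn, from left to right, this step is a retro-Diels-Alder loss of carbon dioxide from the bicyclic adduct of a 2-pyrone and an alkyne.

The bonds to break are C9-C10 and C6-O7. No new connection between atoms has to be made: every pair of atoms bonded on the right of the arrow is already bonded on the left, and what is made is added bond order on links that exist.

The reactant `C[C@:9]12[CH:1]=[CH:3][C@H:6]([O:7][C:10]1=O)[C:11](CO)=[CH:2]2` is a bicycle with two bridgehead atoms, C9 and C6, joined by three bridges of two atoms each: C1 and C3, linked by a double bond; C2 and C11, linked by a double bond; and C10 and O7, the lactone bridge. Any two of these bridges close a six-membered ring with the bridgeheads. C9 is a quaternary carbon: it bears a methyl group and is bonded to C1, C2 and C10. C6 bears one hydrogen and is bonded to C3, C11 and O7. C10 is the carbonyl carbon of the lactone, with a double bond to its oxygen outside the rings and a single bond to O7. C11 bears a hydroxymethyl group, and C1, C2 and C3 bear one hydrogen each.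

With C9-C10 and C6-O7 broken, C10 and its two oxygens are lost from the bicycle as `O=[C:10]=[O:7]`, and O7-C10 rises to a double bond. In the carbon ring, C9-C1, C9-C2, C3-C6 and C6-C11 gain double-bond character, while C1-C3 and C2-C11, drawn as double bonds on the left, become bonds of a benzene ring. That ring is what is new in `C[c:9]1[cH:1][cH:3][cH:6][c:11](CO)[cH:2]1`: the methyl group stands on C9 and the hydroxymethyl group on C11, with C2 between them.

Both barriers count from the reactant at its lowest located minimum, at B3LYP-D3(BJ)/def2-SVP, with geometries and harmonic frequencies of that level, as an ideal gas at 298.15 K and 1 atm; in this class one molecule passes through the saddle point. Added here are the changes in zero-point energy and thermal enthalpy and the entropy term, which is minus the temperature times the change in entropy. In electronic energy 15.4 kcal/mol, in free energy 13.4 kcal/mol: this reaction's correction comes to -2.0 kcal/mol. One molecule keeps its translation and nearly all its rotation: the entropy term alone comes to -0.4 kcal/mol. 163 reactions of the class are counted: their median correction is -1.9 kcal/mol, and four of five run from -2.2 kcal/mol to -1.5 kcal/mol; here it lies inside that range. Taking 1.9 kcal/mol off the electronic barrier of each of these reactions gave the one in free energy to within 0.4 kcal/mol in at least four cases in five: the margin to keep. 15.4 kcal/mol less 1.9 kcal/mol leaves 13.5 kcal/mol; computed: 13.4 kcal/mol; the gap, 0.1 kcal/mol, lies inside the margin.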